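Which bonds between the labelled atoms are made and broken in `N#CC/C=[C:7]1/[CH2:9][C:8](=O)[O:3]1>>N#CCC=[C:7]=[O:3].O=[C:8]=[CH2:9]`, and what stands on each side of the arrow?

As drawn, from left to right, this step is a [2+2] cycloreversion of a 4-alkylidene beta-lactone to two ketenes.

C9-C7 and C8-O3 break, and no bond arises between atoms that were apart in the reactant. The reactant `N#CC/C=[C:7]1/[CH2:9][C:8](=O)[O:3]1` is a four-membered lactone whose ring runs C7, C9, C8, O3. C8 is the carbonyl carbon and bears the exocyclic oxygen, and C9 is a methylene carbon. C7 carries an exocyclic double bond to a carbon with one hydrogen and a cyanomethyl group, and O3 carries nothing beyond its two ring bonds. The product side holds two molecules. In the substituted ketene `N#CCC=[C:7]=[O:3]`, O3-C7 rises to a double bond, and C7 ends up with a double bond on each side. The unsubstituted ketene `[CH2:9]=[C:8]=O` holds C9 with its two hydrogens and C8 with its oxygen, and there C9-C8 rises to a double bond.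

Each reaction energy is taken between the separate, relaxed molecules of the two sides; one set of geometries, optimised at B3LYP-D3(BJ)/def2-SVP, serves both levels; the energies are electronic, in the gas phase. This step's reaction energy reads 29.8 kcal/mol at B3LYP-D3(BJ)/def2-SVP and 23.8 kcal/mol at B3LYP-D3(BJ)/def2-TZVP: the reaction energy shifts by -6.0 kcal/mol. In this class, with 54 steps counted, the same change of level shifts the reaction energy by -6.3 kcal/mol in the median, by -7.4 kcal/mol to -6.0 kcal/mol in eight of ten; among those counted, this step lies at the upper end of that span. For a further step of this class, the class's rule gives its reaction energy at B3LYP-D3(BJ)/def2-TZVP as the one at B3LYP-D3(BJ)/def2-SVP less 6.3 kcal/mol; the margin is 1.1 kcal/mol, that span's farthest reach from its median; the margin is on the shift between the two levels alone, not on how accurate either level is. On this step: 29.8 kcal/mol less 6.3 kcal/mol gives 23.5 kcal/mol; at B3LYP-D3(BJ)/def2-TZVP the calculation gives 23.8 kcal/mol; the difference, 0.3 kcal/mol, is inside the margin. On the same geometries the more reliable ωB97M-V/def2-TZVP gives this step a reaction energy of +29.7 kcal/mol.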